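Reading from left to right, `C=C[N:1]=[N+:7]=[N-:4].C1CC[C:5](=[CH2:6])C1>>C=C[N:1]1[N:7]=[N:4][C:5]2(CCCC2)[CH2:6]1` places a vinyl group on N1, the nitrogen at one end of the azide chain N1, N7, N4, while N4 at the other end carries no substituent. On the alkene side, C5 belongs to the ring and bears the exocyclic methylene C6, which carries only hydrogens. Two bonds form, N1-C6 and N4-C5, and they close a ring through N1, N7, N4, C5 and C6. C6-C5 and N1-N7 each drop to a single bond, and C5 becomes a spiro centre in `C=CN1CC2(CCCC2)N=N1`. As drawn, from left to right, this step is a 1,3-dipolar cycloaddition of an azide to an alkene.

From the structures, the vinyl group on N1 should delocalize the azide slightly and make the barrier modestly greater than for an alkyl azide. Attack at the unsubstituted C6 should be easy. The forecaster judged the addition of an azide to a simple alkene to be sluggish. The forecaster reasoned that trading two pi bonds for two sigma bonds should release energy. The azide's lost stabilisation and the spiro centre should reduce that release. Relief at the exocyclic alkene should help it.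

How high is the climb? Barriers are counted from the separated molecules; unless something else is named they are given in electronic energy, in the gas phase, at ωB97M-V/def2-TZVP//B3LYP-D3(BJ)/def2-SVP. For this saddle point the calculation finds a barrier of 21.9 kcal/mol in electronic energy above the separated molecules at ωB97M-V/def2-TZVP//B3LYP-D3(BJ)/def2-SVP in the gas phase. The blind forecast of 24.0 kcal/mol for the barrier in electronic energy above the separated molecules at ωB97M-V/def2-TZVP//B3LYP-D3(BJ)/def2-SVP in the gas phase came out 2.1 kcal/mol too high.

The same saddle point can be quoted in other kinds of energy. Zero-point energy is the energy of vibration that every molecule retains in its lowest vibrational state. With zero-point energy included, the calculation arrives at a barrier of 23.0 kcal/mol in electronic energy with zero-point energy above the separated molecules at ωB97M-V/def2-TZVP//B3LYP-D3(BJ)/def2-SVP in the gas phase. Enthalpy brings a barrier of 22.5 kcal/mol in enthalpy above the separated molecules at ωB97M-V/def2-TZVP//B3LYP-D3(BJ)/def2-SVP in the gas phase. The harmonic treatment of free energy yields a barrier of 34.9 kcal/mol in free energy (harmonic, 1 atm) above the separated molecules at ωB97M-V/def2-TZVP//B3LYP-D3(BJ)/def2-SVP in the gas phase. Separate handling of the low modes yields a barrier of 35.6 kcal/mol in free energy (low modes after Grimme, 1 atm) above the separated molecules at ωB97M-V/def2-TZVP//B3LYP-D3(BJ)/def2-SVP in the gas phase. A change of standard state brings a barrier of 33.0 kcal/mol in free energy (harmonic, 1 M) above the separated molecules at ωB97M-V/def2-TZVP//B3LYP-D3(BJ)/def2-SVP in the gas phase, and with the low modes handled separately it brings a barrier of 33.7 kcal/mol in free energy (low modes after Grimme, 1 M) above the separated molecules at ωB97M-V/def2-TZVP//B3LYP-D3(BJ)/def2-SVP in the gas phase.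

Next comes the level of theory: the barrier in electronic energy above the separated molecules in the gas phase, always with the saddle point and the minima on both sides as optimised at B3LYP-D3(BJ)/def2-SVP, comes to 14.8 kcal/mol at B3LYP-D3(BJ)/def2-SVP, 20.8 kcal/mol at M06-2X/6-311+G(d,p), 14.9 kcal/mol at PBE0-D3(BJ)/def2-SVP, 19.6 kcal/mol at ωB97X-D/def2-SVP and 21.9 kcal/mol at ωB97M-V/def2-TZVP. Set against B3LYP-D3(BJ)/def2-SVP, M06-2X/6-311+G(d,p)//B3LYP-D3(BJ)/def2-SVP raises the barrier, counted from the separated molecules, by 6.0 kcal/mol, both in electronic energy in the gas phase. Set against B3LYP-D3(BJ)/def2-SVP, ωB97X-D/def2-SVP//B3LYP-D3(BJ)/def2-SVP raises the barrier, counted from the separated molecules, by 4.8 kcal/mol, both in electronic energy in the gas phase. Set against B3LYP-D3(BJ)/def2-SVP, PBE0-D3(BJ)/def2-SVP//B3LYP-D3(BJ)/def2-SVP moves the barrier, counted from the separated molecules, by 0.1 kcal/mol, which counts as about the same, both in electronic energy in the gas phase.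

Solvent models come last. Going from the gas phase to a conductor-like polarizable continuum model of acetonitrile at B3LYP-D3(BJ)/def2-SVP, in electronic energy, raises the barrier, counted from the separated molecules, by 1.2 kcal/mol, while going from the gas phase to the SMD (solvation model based on density) continuum model of acetonitrile at B3LYP-D3(BJ)/def2-SVP, in electronic energy, moves the barrier, counted from the separated molecules, by 0.1 kcal/mol, which counts as about the same. Going from the gas phase to a conductor-like polarizable continuum model of toluene at B3LYP-D3(BJ)/def2-SVP, in electronic energy, moves the barrier, counted from the separated molecules, by 0.8 kcal/mol, which counts as about the same, while going from the gas phase to the SMD (solvation model based on density) continuum model of toluene at B3LYP-D3(BJ)/def2-SVP, in electronic energy, moves the barrier, counted from the separated molecules, by 0.7 kcal/mol, which counts as about the same.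

The step ends at the spiro ring. The path has a reaction energy of -23.2 kcal/mol in electronic energy between the minima at the two ends of the path at B3LYP-D3(BJ)/def2-SVP in the gas phase. It also has a reaction energy of -27.2 kcal/mol in electronic energy between the minima at the two ends of the path at ωB97M-V/def2-TZVP//B3LYP-D3(BJ)/def2-SVP in the gas phase. The two sides show a reaction energy of -34.6 kcal/mol in electronic energy between the separate, relaxed molecules of the two sides at ωB97M-V/def2-TZVP//B3LYP-D3(BJ)/def2-SVP in the gas phase. The blind forecast of -25.0 kcal/mol for the reaction energy in electronic energy between the separate, relaxed molecules of the two sides at ωB97M-V/def2-TZVP//B3LYP-D3(BJ)/def2-SVP in the gas phase came out 9.6 kcal/mol too high.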